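The 4-chlorophenyl member: `O=[C:8]1[CH2:9][C@@:6](c2ccccc2)(c2ccc(Cl)cc2)[O:7]1>>O=[C:8]=[O:7].Clc1ccc([C:6](c2ccccc2)=[CH2:9])cc1`

The 2-fluorophenyl member: `O=[C:8]1[CH2:9][C@:6](c2ccccc2)(c2ccccc2F)[O:7]1>>O=[C:8]=[O:7].Fc1ccccc1[C:6](c1ccccc1)=[CH2:9]`

As drawn, from left to right, either reaction is a loss of carbon dioxide from a beta-lactone ([2+2] cycloreversion to an alkene).

Same in both: the reactant is a beta-lactone, a four-membered ring holding one oxygen and a carbonyl group. Walking round the ring: O7, C8, C9, C6, back to O7. C8 is the carbonyl carbon and carries the exocyclic oxygen, C9 is a methylene carbon, and C6 has four non-hydrogen neighbours: O7, C9 and two aryl rings. One of those rings is a plain phenyl group in both members. Bond changes, also shared: C9-C8 breaks and C6-O7 breaks, and no new bond joins atoms that were apart. C9-C6 rises to a double bond, and O7-C8 rises to a double bond.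

What differs is the second ring on C6. In the 4-chlorophenyl member it is a phenyl ring with chlorine para to the carbon attached to C6; in the 2-fluorophenyl member it is a phenyl ring with fluorine ortho to that carbon. So the changed group sits directly on a reacting atom, one whose bond to O7 breaks, with the halogen further off, out on that ring.

Products: C8 leaves with O7 and the exocyclic oxygen as carbon dioxide, the same molecule in both members. The other product is a terminal alkene, with C9 as the methylene end and C6 bearing the phenyl ring and the halogenated ring: `C=C(c1ccccc1)c1ccc(Cl)cc1` for the 4-chlorophenyl member, `C=C(c1ccccc1)c1ccccc1F` for the 2-fluorophenyl member.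

The barriers are given at B3LYP-D3(BJ)/def2-SVP, in the gas phase, all of them; both kinds of energy are computed on one set of geometries, optimised at B3LYP-D3(BJ)/def2-SVP, with the harmonic frequencies from there; both members' barriers are counted from the reactant at its lowest located minimum; at 1.0 kcal/mol or less a gap counts as too close to call; for the free energies every molecule counts as an ideal gas at 1 atm and 298.15 K.

For the 4-chlorophenyl member the barrier in electronic energy is 27.0 kcal/mol, for the 2-fluorophenyl member it is 29.7 kcal/mol; the gap is 2.7 kcal/mol, and the lower barrier is the 4-chlorophenyl member's.

In free energy the barrier is 25.0 kcal/mol for the 4-chlorophenyl member and 27.2 kcal/mol for the 2-fluorophenyl member: the two lie 2.2 kcal/mol apart, and the 4-chlorophenyl member has the lower barrier.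

The 4-chlorophenyl member's barrier moves by -2.0 kcal/mol from electronic energy to free energy, the 2-fluorophenyl member's by -2.5 kcal/mol; the 2-fluorophenyl member's barrier less the 4-chlorophenyl member's makes a gap of +2.7 kcal/mol before the change and of +2.2 kcal/mol after, a move of 0.5 kcal/mol.

With 196 pairs of 106 reactions of this class counted, the sizes of the moves have these medians: 3.1 kcal/mol for a barrier, 0.3 kcal/mol for a gap; for eight of ten gaps the move is 0.7 kcal/mol or less; counted over the 151 pairs whose gap is called in electronic energy: the same order in free energy in 142, the other order in none, too close to call in 9; the count takes in this pair too.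

Turning to a further pair of the class, the gap in electronic energy carries over to free energy as it is, within 0.7 kcal/mol in eight cases of ten; a single barrier is another matter: its median move, 3.1 kcal/mol, is at least twice the gap's, 0.3 kcal/mol; these numbers leave aside how near the harmonic treatment comes to the truth.

Here the gap moves by 0.5 kcal/mol, which is within the allowance of 0.7 kcal/mol; the 4-chlorophenyl member has the lower barrier in electronic energy and in free energy alike: the order holds.

How often such an estimate holds was counted on some computed cases of the class; for further cases it may hold less often.

With the geometries unchanged, a better level, ωB97M-V/def2-TZVP, gives electronic barriers of 34.6 kcal/mol for the 4-chlorophenyl member and 36.8 kcal/mol for the 2-fluorophenyl member.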